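`Clc1ccccc1C1([S@@H+:3][SiH2-:1])CC1`

The bonds at issue, Si1-H3 and S3-H3, stand in the labelled reaction `Clc1ccccc1C1([S@@H+:3][SiH2-:1])CC1>>Clc1ccccc1C1([S:3][SiH3:1])CC1`. As drawn, from left to right, this step is a shift of a hydrogen from sulfur to silicon in the Lewis adduct of a silylene with a single thiol molecule, the second half of the insertion into the S-H bond, computed in the gas phase. The reactant is a single molecule with two formal charges on neighbouring atoms: a positive charge on S3 and a negative charge on Si1. Three atoms are bonded to S3 in this molecule: H3, Si1 and a carbon of a cyclopropane ring, and that ring carbon also bears an ortho-chlorophenyl group. Si1 carries two hydrogens in addition to its bond to S3, and H3 is absent from that pair. The labelled drawing marks S3 as a stereocentre. The product is an isomer of the reactant, a neutral silyl sulfide. On the product side, Si1 carries three hydrogens, one of which is the former H3, and S3 carries none. One bond is new on this side: Si1-H3 forms between the silicon and the named hydrogen. One bond is gone: S3-H3 breaks at the sulfur. Both atoms are drawn without a formal charge in the product, where S3 has two bonds and bears no stereo mark. One molecule stands on each side of the arrow. Energies, geometries and harmonic frequencies alike come from B3LYP-D3(BJ)/def2-SVP, gas phase; the class is one in which one molecule becomes another; a reaction energy here is the product side's energy less the reactant side's, taken between the reactant and the product, each at its lowest located minimum. The electronic reaction energy of this step, -42.3 kcal/mol, becomes -41.6 kcal/mol with zero-point energy: the correction amounts to +0.7 kcal/mol. Zero-point energy is what vibrations hold even at absolute zero, and the correction is its change from the reactant side to the product side; as many molecules leave as entered, and what changes is how stiff the vibrations are. For the 17,607 computed steps of whatever class in which one molecule becomes another, the largest with 26 non-hydrogen atoms, the corrections have their median at 0.0 kcal/mol; -0.9 kcal/mol to +1.9 kcal/mol holds four in five; without a class to go by, the rule by the count of molecules gives the estimate: the electronic reaction energy itself, with a margin of 1.9 kcal/mol. Narrowed to this class (141 counted steps) the median correction is +0.8 kcal/mol and four in five fall between +0.7 kcal/mol and +1.0 kcal/mol; this step's own correction lies at the lower end of that range. Knowing the class sharpens the estimate: add 0.8 kcal/mol to the electronic reaction energy of a further step to reach the one with zero-point energy, margin 0.2 kcal/mol, that range's farthest reach from its median, which covers at least four in five of the counted steps; it is the correction's spread that the margin measures: how accurate the reaction energy is at this level is another matter. This step by the count of molecules: -42.3 kcal/mol unchanged, against -41.6 kcal/mol from the calculation, a gap of 0.7 kcal/mol, inside the count's margin of 1.9 kcal/mol. With the class's median instead, -42.3 kcal/mol plus 0.8 kcal/mol makes -41.5 kcal/mol, 0.1 kcal/mol away from the computed -41.6 kcal/mol, inside the class's margin of 0.2 kcal/mol; on this step the class's rule is the closer of the two.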